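`C[C:9](N)=[CH2:2].[H]/N=N\[CH:7]=N/[H]`

Let us begin with the bonds. Two bonds have to be made: C2-C7 forms between the two molecules, and C9-H7 forms as a new bond to hydrogen. One has to go: C7-H7 breaks. You can see all of it in the labelled reaction, `C[C:9](N)=[CH2:2].[H]/N=N\[CH:7]=N/[H]>>[H]/N=N\[C:7](=N\[H])[CH2:2][CH:9](C)N`.

Who are the partners? One is `C[C:9](N)=[CH2:2]`, in which C9 carries a methyl group and an amino group and is drawn with a double bond to the methylene carbon C2. The other is `[H]/N=N\[CH:7]=N/[H]`, in which C7 sits between two nitrogen atoms and holds H7. In the product `[H]/N=N\[C:7](=N\[H])[CH2:2][CH:9](C)N` the carbon C7 is joined to C2, and the former H7 stands on C9. The bond C9-C2 drops to a single bond. Count the reacting atoms and you find four of them, C2, C7, H7 and C9, which make up the ring of the transition state.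

What is open, then? Do the carbon-carbon bond and the hydrogen transfer go side by side, or one after the other? Where on the path does the transition state lie? And how high is the barrier?

Two conventions are needed for the walk along the path. For the bonds, bond orders are Wiberg bond orders in the IAO basis and charges are IAO charges. For the energies, energies are given in electronic energy at B3LYP-D3(BJ)/def2-SVP in the gas phase, unless something else is named, and a barrier is counted from the complex of the two partners.

Now walk in from the reactant end and stop at a point where you can look at the contact between C2 and C7 and, beside it, at the hydrogen H7 and its two carbon atoms. The calculation gives that at 25% of the stretch of the path in which the bonds change the electronic energy at B3LYP-D3(BJ)/def2-SVP in the gas phase is 22.5 kcal/mol above the complex of the two partners, with C9-H7 at 2.41 Å (bond order 0.00), C2-C7 at 1.89 Å (0.48), C7-H7 at 1.11 Å (0.91).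

What does that mean for the sequence? According to the calculation, along the path C7-H7 lags behind C2-C7, and along the path C9-H7 lags behind C2-C7. And the two bonds to hydrogen, how do they stand to each other? The calculation finds that along the path C7-H7 and C9-H7 change together.

Where is the top of the path? In the calculation the transition state comes at 76% of the stretch of the path in which the bonds change. How high is it? The calculation gives a barrier of 37.6 kcal/mol in electronic energy above the complex of the two partners at B3LYP-D3(BJ)/def2-SVP in the gas phase. With the second method on the same geometry the calculation gives a barrier of 41.2 kcal/mol in electronic energy above the complex of the two partners at ωB97M-V/def2-TZVP//B3LYP-D3(BJ)/def2-SVP in the gas phase.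

Is there a resting place anywhere along the way? By the calculation, the path runs in two stages through a single transition state, with no minimum between them.

Go on now to the product end and look again at the same three bonds, above all at where H7 has come to stand. There the calculation shows that at 98% of the stretch of the path in which the bonds change the electronic energy at B3LYP-D3(BJ)/def2-SVP in the gas phase is 6.1 kcal/mol above the complex of the two partners, with C9-H7 at 1.14 Å (bond order 0.84), C2-C7 at 1.51 Å (0.99), C7-H7 at 1.83 Å (0.06).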